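Look at what the drawing gives you: `N[CH2:3]O.C=[CH:8][OH:5]>>C=[CH:8][CH:3](N)O.[OH2:5]`. On C3 you find an amino group, a hydroxyl group and H3. C8 sits in a carbon-carbon double bond and bears the hydroxyl group with O5. What must change? C3-C8 forms and H3-O5 forms, while C3-H3 breaks and C8-O5 breaks. O5 leaves with H3 as water, `[OH2:5]`, and the other partner ends up as `C=[CH:8][CH:3](N)O`. Four atoms are at work here: C3, H3, O5 and C8. At the transition state they form a ring of four atoms.

What would you expect from these structures alone? The forecaster reasoned that O5 would accept H3 once C3-C8 began to form. It expected C3-C8 to develop first, with the shift of H3 alongside. The forecaster pictured a fleeting arrangement on O5, and it expected C8-O5 to rupture in a second, later phase of the same descent. The transition state should sit late, since the forecaster thought the loss of C8-O5 the most demanding part. The forecaster argued that the barrier should reflect a neutral four-center exchange that breaks a carbon-oxygen single bond with no stabilizing medium.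

Now to the calculation. What follows is electronic energy at B3LYP-D3(BJ)/def2-SVP in the gas phase wherever nothing else is named, with each barrier counted from the complex of the two partners, and by bond order is meant the Wiberg bond order in the IAO basis, by charge the IAO charge.

Put your eye on C3 and C8, then on H3 and O5. At 3% of the stretch of the path in which the bonds change the electronic energy at B3LYP-D3(BJ)/def2-SVP in the gas phase is 25.9 kcal/mol above the complex of the two partners, with C3-C8 at 2.46 Å (bond order 0.02), H3-O5 at 1.67 Å (0.04), C3-H3 at 1.06 Å (0.86), C8-O5 at 1.40 Å (1.02).

Where does the transition state lie? The transition state lies at 48% of the stretch of the path in which the bonds change. The blind forecast that the transition state would be late does not hold: the four forming and breaking bonds have made 57% of their change in bond order at the transition state, on average: by that measure (under 40% early, over 60% late) it is central; where it lies on the way, in per cent of the stretch, is another measure.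

How do H3-O5 and C3-C8 compare there? At the transition state, C3-C8 is less advanced than H3-O5. And C3-C8 beside C8-O5? C3-C8 and C8-O5 are about equally far along at the transition state. Concerning the sequence of those two, the blind forecast that C3-C8 would change before C8-O5 along the path stays open: the calculation does not settle it. The forecast that the path would run in two stages does not hold: the path runs in one stage.

How high is the transition state? The calculation gives a 96.1 kcal/mol barrier in electronic energy above the complex of the two partners at ωB97M-V/def2-TZVP//B3LYP-D3(BJ)/def2-SVP in the gas phase. The path itself carries a 95.4 kcal/mol barrier in electronic energy above the complex of the two partners at B3LYP-D3(BJ)/def2-SVP in the gas phase. The blind forecast of 55.0 kcal/mol for the barrier in electronic energy above the complex of the two partners at B3LYP-D3(BJ)/def2-SVP in the gas phase came out 40.4 kcal/mol too low.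

Now turn to C3-H3 and C8-O5, the two bonds that break. At 97% of the stretch of the path in which the bonds change the electronic energy at B3LYP-D3(BJ)/def2-SVP in the gas phase is 49.5 kcal/mol above the complex of the two partners, with C3-C8 at 1.71 Å (bond order 0.92), H3-O5 at 0.96 Å (0.85), C3-H3 at 2.20 Å (0.01), C8-O5 at 1.90 Å (0.22). The point at 97% of that stretch is not the path's end: its energy stands 56.8 kcal/mol above the minimum at the product end of the path. The step has a reaction energy of -7.3 kcal/mol in electronic energy between the minima at the two ends of the path at B3LYP-D3(BJ)/def2-SVP in the gas phase.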